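The drawing comes first: `c1(C#N)cc(F)cc(c1)-c1ccc2c(C(O[CH2:1]C(=O)N2)(C)C)c1.c12C(=O)[N:4]([O:7])C(=O)c1cccc2>>N1C(=O)[CH:1]OC(C)(c2c1ccc(-c1cc(C#N)cc(c1)F)c2)C.c12ccccc2C([N:4](C1=O)[OH:7])=O`. The drawing shows a hydrogen atom transfer to the phthalimide N-oxyl radical. On the left, C1 is a ring carbon that carries two hydrogens and is bonded to the ring ether oxygen and to the ring carbonyl carbon, while O7 is bonded to N4 of the phthalimide oxyl. On the right, the former H1 is bonded to O7. The C1-H1 bond breaks and the H1-O7 bond forms.

What has to be known before this step can be judged? Three things: the height of the barrier, and the lengths of C1-H1 and of H1-O7 in the transition state.

The forecaster was shown the drawings, the changing bonds, the method and what was asked, but no number. The forecaster reasoned that the radical at C1 would be stabilised by the lone pair of the ether oxygen and by the amide carbonyl. It expected the breaking bond to be unusually weak. The forecaster argued that the ether oxygen should help the transition state, since positive charge could develop at C1. It thought the carbonyl should work against this, and it judged that the polar match would be only partial. From these points it reasoned to a single figure for the barrier. With nearly balanced energies the transition state should be roughly central. The forecaster reasoned that C1-H1 should be the longer of the two there, since a carbon-hydrogen bond would normally exceed an oxygen-hydrogen bond. It expected both to be stretched by similar fractions.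

Any height needs its terms fixed: barriers count from the complex of the two partners, in gas-phase electronic energy. OrbMol v2 (a neural network potential) produced the structures and energies. The potential aims to copy ωB97M-V/def2-TZVPD. A small network trained on similar steps at the potential's target DFT level corrected each electronic energy.

How high is the climb, then? The calculation arrives at a 24.6 kcal/mol barrier. The blind guess of 14.0 kcal/mol for the barrier proved 10.6 kcal/mol too low. The start is one located arrangement of the partners, in one conformer, which need not be the lowest.

And what is the energy balance of the whole step? The two sides differ by an energy change of 1.8 kcal/mol from start to end of the path, with the products together as one complex.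

The drawing keeps N4 and O7 bonded on both sides, so one may ask what length that bond has in each picture. The three structures give N4-O7 of length 1.25 Å at the start of the path, an N4-O7 distance of 1.32 Å at the saddle point and an N4-O7 distance of 1.36 Å in the path's last minimum.

Now the bond that breaks: what are its lengths? The optimised structures have C1-H1 of length 1.09 Å in the path's first minimum and a C1-H1 distance of 1.30 Å at the saddle. The forecast of 1.28 Å for C1-H1 came out 0.02 Å too short.

What remains is the bond that forms. Its two computed values are an H1-O7 distance of 0.98 Å at the product end of the path and an H1-O7 distance of 1.27 Å at the transition state. The forecast of 1.21 Å for H1-O7 ended up 0.06 Å too short. The electronic energies hold no zero-point energy, while a hydrogen moves in this step. The drawing leaves out a hydrogen bond from H1 to a bridging oxygen, present at the transition state and at the end.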